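In `CC(C)/[CH:7]=[S+:2]/[O-:4].C[C:5](C)=[CH:8]CC#N>>CC(C)[C@@H:7]1[S:2][O:4][C@@H:8](CC#N)[C:5]1(C)C`, the bonds to be made are C7-C5 and O4-C8; no atom leaves its partner, C7-S2 drops to a single bond, and C5-C8 drops to a single bond. As drawn, from left to right, this step is a 1,3-dipolar cycloaddition of a sulfine (a thiocarbonyl oxide) to an alkene. This sulfine has two forms, and this step starts from the one with the larger group on carbon across from the oxygen; its barrier and reaction energy count from that form alone. The sulfine carbon C7 bears one hydrogen and an isopropyl group and is drawn doubly bonded to S2. S2 has O4 as its other neighbour, with a formal positive charge on S2 and a formal negative charge on O4. In the alkene, C5 carries two methyl groups, and C8 carries one hydrogen and a cyanomethyl group, whose cyano group stands one methylene away from C8. The sulfine supplies the three atoms C7, S2 and O4, and the alkene supplies the two atoms C5 and C8. The product is a saturated ring of five atoms, running S2, O4, C8, C5, C7 and back to S2, with no formal charge on S2 or O4. C7 and C8 are stereocentres in the product, each drawn with a defined configuration. The zero of every barrier is the separated molecules; nothing was optimised in a solvent model: the gas-phase geometries are kept, and the energy in such a model is computed on them as they are; one level serves throughout, B3LYP-D3(BJ)/def2-SVP, and the energies are electronic. The barrier of this step is 7.9 kcal/mol in the gas phase, 11.6 kcal/mol in a conductor-like polarizable continuum model of acetonitrile: the change of medium shifts the barrier by +3.7 kcal/mol. With 492 steps of this class counted, the shift of the barrier has +2.5 kcal/mol as its median and +1.2 kcal/mol to +3.6 kcal/mol as the span of eight in ten; this step, itself counted, lies above that span. For a further step that belongs to this class, the estimate of the barrier in the conductor-like model of acetonitrile is the value in the gas phase plus 2.5 kcal/mol; that estimate has a margin of 1.3 kcal/mol (so far does the span reach from its median); the margin is on the shift alone, not on how true the continuum model is; with 1.3 kcal/mol of margin on 2.5 kcal/mol, eight cases of ten share the sign of the shift, while its size runs from +1.2 kcal/mol to +3.6 kcal/mol. Worked through for this step, 7.9 kcal/mol plus 2.5 kcal/mol equals 10.4 kcal/mol, and the calculation in the conductor-like model of acetonitrile has 11.6 kcal/mol, and that leaves 1.2 kcal/mol, inside the margin; with nothing added the gap would be 3.7 kcal/mol; the margin goes by the span's longer side, so a step past the end that lies nearer the median may still be inside it. The def2-SVP basis is too small for the bonds of oxidised sulfur. B3LYP-D3(BJ)/def2-SVP puts this step's gas-phase barrier too low: on the same geometries ωB97M-V/def2-TZVP gives 20.2 kcal/mol.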